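`C[C:5]#[C:1][C@@H:6](c1ccc(C#N)cc1)[O:8][S:3]C`

Look at the left-hand side. What sits on the reacting atoms? C6 carries one hydrogen, a benzene ring with a cyano group para to it, and the oxygen O8. O8 is joined to the sulfur S3, which bears a methyl group. C6 is also bonded to C1, and C1 is triple-bonded to C5, which carries another methyl group.

Written out with its labels, the step is `C[C:5]#[C:1][C@@H:6](c1ccc(C#N)cc1)[O:8][S:3]C>>C[C:5](=[C:1]=[CH:6]c1ccc(C#N)cc1)[S@:3](C)=[O:8]`.

The step drawn here, read from left to right, is a [2,3]-sigmatropic rearrangement of a propargylic sulfenate to an allenyl sulfoxide.

What has to change as you read from left to right? The new bond C5-S3 forms and C6-O8 breaks, and the reacting atoms form a ring of five atoms at the transition state. In the drawn product, C1-C6 rises to a double bond, O8-S3 rises to a double bond, and C5-C1 drops to a double bond.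

What would you guess from the structures alone? The forecaster reasoned that bond breaking and bond making should be roughly synchronous in a compact transition state. The forecaster thought that the aryl ring on C6 should stabilize that transition state somewhat. The forecaster judged that the cyano group should have a small effect, since charge separation should be small. It expected the step to run clearly downhill. It reasoned that the sulfur-oxygen linkage of a sulfoxide should be much stronger than the weak oxygen-sulfur single bond of a sulfenate.

How high is the climb, then? To keep our terms straight, unless the sentence names something else, read every energy as electronic energy at ωB97M-V/def2-TZVP on geometries from B3LYP-D3(BJ)/def2-SVP in the gas phase and every barrier as measured from the minimum at the reactant end of the path. The computed saddle point comes with a 21.9 kcal/mol barrier in electronic energy above the minimum at the reactant end of the path at ωB97M-V/def2-TZVP//B3LYP-D3(BJ)/def2-SVP in the gas phase. The blind forecast of 20.0 kcal/mol for the barrier in electronic energy above the minimum at the reactant end of the path at ωB97M-V/def2-TZVP//B3LYP-D3(BJ)/def2-SVP in the gas phase came out 1.9 kcal/mol too low, which counts as a hit.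

Does one saddle point have one height? Keep the structures and change the level. With the saddle point and the minima on both sides kept as optimised at B3LYP-D3(BJ)/def2-SVP, the barrier in electronic energy above the minimum at the reactant end of the path in the gas phase comes to 17.4 kcal/mol at B3LYP-D3(BJ)/def2-SVP, 17.2 kcal/mol at B3LYP/6-31G(d), 11.7 kcal/mol at B3LYP-D3(BJ)/def2-TZVP, 26.1 kcal/mol at M06-2X/6-311+G(d,p) and 21.9 kcal/mol at ωB97M-V/def2-TZVP.

Now take the shifts against the level that made the geometries. In the first comparison, from B3LYP-D3(BJ)/def2-SVP to B3LYP/6-31G(d)//B3LYP-D3(BJ)/def2-SVP the barrier, counted from the minimum at the reactant end of the path, moves by 0.2 kcal/mol: the two values count as about the same; both barriers are in electronic energy in the gas phase. In the second, from B3LYP-D3(BJ)/def2-SVP to B3LYP-D3(BJ)/def2-TZVP//B3LYP-D3(BJ)/def2-SVP the barrier, counted from the minimum at the reactant end of the path, falls by 5.7 kcal/mol; both barriers are in electronic energy in the gas phase. And in the third, from B3LYP-D3(BJ)/def2-SVP to M06-2X/6-311+G(d,p)//B3LYP-D3(BJ)/def2-SVP the barrier, counted from the minimum at the reactant end of the path, rises by 8.7 kcal/mol; both barriers are in electronic energy in the gas phase.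

Where does the step lead? The path shows a 4.8 kcal/mol reaction energy in electronic energy between the minima at the two ends of the path at B3LYP-D3(BJ)/def2-SVP in the gas phase. The calculation gives a -2.7 kcal/mol reaction energy in electronic energy between the minima at the two ends of the path at ωB97M-V/def2-TZVP//B3LYP-D3(BJ)/def2-SVP in the gas phase. The blind forecast of -20.0 kcal/mol for the reaction energy in electronic energy between the minima at the two ends of the path at ωB97M-V/def2-TZVP//B3LYP-D3(BJ)/def2-SVP in the gas phase came out 17.3 kcal/mol too low.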